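Question: in the step `O=c1o[cH:3][c:2](C(F)(F)F)[cH:6][cH:8]1.CC(C)(C)[C:4]#[CH:1]>>CC(C)(C)[C:4]1=[CH:1][C@H:3]2OC(=O)[C@@H:8]1[CH:6]=[C:2]2C(F)(F)F`, how high is the barrier and what does the transition state look like?

On seeing the structures, the forecaster reasoned that the pyrone ring would act as the diene and that the triple bond would serve as its dienophile. The forecaster expected both new bonds to form in a single transition state. The step drawn here, read from left to right, is a Diels-Alder reaction of a 2-pyrone with an alkyne. Partner A is `O=c1[cH:8][cH:6][c:2](C(F)(F)F)[cH:3]o1`, which bears C2, C3, C6 and C8, and partner B is `[CH:1]#[C:4]C(C)(C)C`, which bears C1 and C4.

Partner A is a six-membered ring with one ring oxygen and a carbonyl group beside it. The ring oxygen joins the carbonyl carbon to C3, C2 bears the trifluoromethyl group, and C8 stands next to the carbonyl carbon. In partner B, C1 carries a hydrogen and C4 carries the tert-butyl group. Two bonds form, C8-C4 and C3-C1, and the lactone ends as a bridge between C3 and C8. In the drawn structures, C8-C6 and C2-C3 each drop to a single bond, C6-C2 rises to a double bond, and C4-C1 goes from triple to double.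

How high should the climb be? The forecaster reasoned that the planar pyrone ring would pay a price to pucker. It reasoned that the triple bond should be a reluctant partner compared with an alkene. The forecaster judged that an unactivated alkyne with a tert-butyl group would be a poor dienophile. It argued that the trifluoromethyl group on C2 would pull electron density out of the ring and make the ring the electron-poor partner. The alkyl-substituted alkyne should be mildly electron-rich, and that pairing should lower the barrier only slightly. The forecaster concluded that the ring and the triple bond would both push the barrier up.

The forecaster expected the two forming bonds to differ. C3 should carry a large frontier coefficient beside the ring oxygen, and C1 should be the richer end of the alkyne. The forecaster reasoned that this pairing would form first and stand shorter at the transition state. C8 would have to reach C4, and the tert-butyl group should hold that end back through its contact with the ring carbonyl. The forecaster expected C8-C4 to stay clearly longer. With both bonds still open and pyramidalization underway, the transition state should be central, neither early nor late.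

Turning to the calculation: energies are given in electronic energy at B3LYP-D3(BJ)/def2-SVP in the gas phase, unless something else is named, and a barrier is counted from the complex of the two partners. The path has a single stage. The calculation gives a barrier of 25.8 kcal/mol in electronic energy above the complex of the two partners at B3LYP-D3(BJ)/def2-SVP in the gas phase. The blind forecast of 27.0 kcal/mol for the barrier in electronic energy above the complex of the two partners at B3LYP-D3(BJ)/def2-SVP in the gas phase lies 1.2 kcal/mol over the calculated value and counts as a hit. Beyond the saddle point comes a reaction energy of -31.1 kcal/mol in electronic energy between the minima at the two ends of the path at B3LYP-D3(BJ)/def2-SVP in the gas phase.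

Reaching that saddle point costs both partners energy: the electronic distortion energy of partner B at B3LYP-D3(BJ)/def2-SVP in the gas phase, 14.6 kcal/mol, is smaller than that of partner A, 20.8 kcal/mol. Against that cost stands an electronic interaction energy of -18.2 kcal/mol between the two distorted partners at the transition state at B3LYP-D3(BJ)/def2-SVP in the gas phase.

Now the geometry of the saddle point. The optimised structure has a C8-C4 distance of 2.53 Å at the transition state. The forecast of 2.40 Å for C8-C4 is 0.13 Å shorter than the calculated value and counts as a hit. The other new bond shows a C3-C1 distance of 2.06 Å. The forecast of 2.15 Å for C3-C1 is 0.09 Å longer than the calculated value and counts as a hit. The product has a C8-C4 distance of 1.54 Å at the product end of the path and a C3-C1 distance of 1.52 Å.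

Bond orders are Wiberg bond orders in the IAO basis and charges are IAO charges. Which way does charge move? The gap from the HOMO of partner B to the LUMO of partner A, 4.9 eV, is smaller than the gap from the HOMO of partner A to the LUMO of partner B, 8.6 eV. Partner B has given up 0.09 e of charge at the transition state, and partner A has taken up 0.09 e of charge at the transition state.

How far have the bonds come? The saddle point has a C8-C4 bond order of 0.23 at the transition state and a C3-C1 bond order of 0.41. Within the ring stand a C6-C2 bond order of 1.40, a C8-C6 bond order of 1.45 and a C2-C3 bond order of 1.29. The alkyne carbons keep a C4-C1 bond order of 2.45. C8-C4 has covered 24% of the way to its product bond order, and C3-C1 has covered 41% of the way to its product bond order. The two forming bonds have made 33% of their change in bond order on average. The blind forecast that the transition state would be central does not hold: the saddle point is early.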